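The reactant side as drawn is one molecule, a six-membered ring that holds an oxygen atom, two methylene groups, a nitrogen atom with a formal negative charge, a protonated nitrogen atom with a formal positive charge, and a carbon atom that carries an amino group outside the ring. The whole step is `N[C:4]1=[NH+:7][N-:3]C[CH2:5][O:9]1>>N[C:4](=[O:9])[NH:7][N:3]1C[CH2:5]1`. One bond forms, C5-N3, and one bond breaks, C5-O9; the product as drawn is a three-membered ring joined through its nitrogen atom to a urea group.

Bond by bond, the Wiberg order (IAO basis, at B3LYP-D3(BJ)/def2-SVP) at the reactant end of the path, then at the transition state, then at the product end: C5-N3 0.04, 0.40, 0.97; C5-O9 0.91, 0.38, 0.00; C4-O9 1.07, 1.43, 1.68; N7-C4 1.39, 1.26, 1.09.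

C5 is the methylene carbon next to the ring oxygen, and both bonds of the exchange end at it; in the calculation, among the bonds that form or break the one furthest along at the transition state is C5-O9, which breaks, at 59% of its change in bond order; the one least far along is C5-N3, which forms, at 39%. A synchronicity of 1 would mean that the bonds that form or break (C5-N3 and C5-O9) have all gone through the same share of their change in bond order at the transition state; it is 0.80, and the bonds that only change their order are not counted in it.

In e, and once more in the order reactant end of the path, transition state, product end, the labelled atoms bear these IAO charges, at B3LYP-D3(BJ)/def2-SVP: N3 -0.47, -0.44, -0.20; C5 -0.06, -0.08, -0.15; O9 -0.33, -0.44, -0.51; C4 0.32, 0.47, 0.50; N7 -0.10, -0.20, -0.31.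

O9 is the ring oxygen that the product drawing shows as the carbonyl oxygen, and N7 is the protonated ring nitrogen that the product drawing shows as a neutral nitrogen atom with one hydrogen between the carbonyl group and the three-membered ring; among the labelled atoms O9 and N7 have become more negative on the way to the transition state, by 0.11 e and 0.10 e, more than any other. C4 is the carbon atom that bears the amino group and lies between O9 and N7; the largest shift toward positive charge among the labelled atoms on the way to the transition state is C4's: 0.15 e.

Reactant end of the path, transition state, product end: in that order, the sum of the Wiberg orders of the changing bonds that end at one atom: O9 (C5-O9 and C4-O9): 1.98, 1.81, 1.68, the transition state's neither the lowest nor the highest of the three by as much as 0.10; C4 (C4-O9 and N7-C4): 2.46, 2.69, 2.77, the transition state's neither the lowest nor the highest of the three by as much as 0.10.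

For the passage of the methylene carbon C5 from oxygen to nitrogen the calculation gives a barrier of 30.3 kcal/mol in electronic energy above the minimum at the reactant end of the path at ωB97M-V/def2-TZVP//B3LYP-D3(BJ)/def2-SVP in the gas phase.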